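`C[C:2]1([C-:1]=[NH2+:5])C(=O)C=[CH:4]1`

C1-C4 has to form and C2-C4 has to break in this reaction: `C[C:2]1([C-:1]=[NH2+:5])C(=O)C=[CH:4]1>>C[C:2]1=[C:1]([NH2:5])[CH:4]=CC1=O`. In this step a carbon-carbon bond forms, a carbon-carbon bond breaks, a carbon-carbon single bond becomes a double bond and a carbon-nitrogen double bond becomes a single bond; the steps of its class, steps that start from one molecule, taken from a public data set and computed anew, all share this pattern of bonds between the same elements. The sorting looks at the changing bonds and at which of them share an atom, at nothing beyond in the molecule; the members hold up to 9 non-hydrogen atoms. The reactant `C[C:2]1([C-:1]=[NH2+:5])[CH:4]=CC1=O` is a four-membered ring ketone. Its ring runs from C2 to the carbonyl carbon, on to an unlabelled carbon with one hydrogen, across a double bond to C4, and from C4 back to C2. C2 carries a methyl group and, outside the ring, C1. C1 has no hydrogen, bears a formal negative charge and is double-bonded to N5, which holds two hydrogens and a formal positive charge. C4 bears one hydrogen. In the step C2-C4 breaks and C1-C4 forms, which puts C1 into the ring between C2 and C4. C1-C2 rises to a double bond and C1-N5 drops to a single bond. At the saddle point C1, C2 and C4 form a three-membered ring, and N5 lies outside it. The product `C[C:2]1=[C:1]([NH2:5])[CH:4]=CC1=O` has a five-membered ring and no formal charges, and C1 now bears N5 as an amino group. Both barriers count from the minimum at the reactant end of the path, at B3LYP-D3(BJ)/def2-SVP in the gas phase, with geometries and harmonic frequencies of that level; in this class one molecule passes through the saddle point. A barrier with zero-point energy is the electronic barrier plus the change in the energy that vibrations retain at absolute zero. For this step the calculation gives 21.4 kcal/mol in electronic energy and 19.9 kcal/mol with zero-point energy: its correction is -1.5 kcal/mol. Counted over 114 of the class's steps, the correction has a median of -1.7 kcal/mol; the middle four fifths reach from -2.2 kcal/mol to -1.3 kcal/mol; the step told here lies inside that range. A margin of 0.5 kcal/mol around the electronic barrier less 1.7 kcal/mol took in at least four in five of these steps: keep it for a further step. Tried on this step: 21.4 kcal/mol with 1.7 kcal/mol taken off comes to 19.7 kcal/mol; the calculation gives 19.9 kcal/mol: 0.2 kcal/mol off, inside the margin.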